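`C[C:1]1(C)[CH2:9][N:5](C2CCC2)[C:4]1=O`

C1-C4 and C9-N5 are the two bonds that have to break in `C[C:1]1(C)[CH2:9][N:5](C2CCC2)[C:4]1=O>>C[C:1](C)=[CH2:9].O=[C:4]=[N:5]C1CCC1`. As drawn, from left to right, this step is a [2+2] cycloreversion of a beta-lactam to an alkene and an isocyanate. The lactam ring of the starting material has four atoms. Going round it, C1 carries two methyl groups and is bonded to C9, a methylene carbon; C9 is bonded to N5, which carries the cyclobutyl ring; N5 is bonded to C4, the carbonyl carbon, and C4 is bonded back to C1. The two methyl groups end up on the alkene and the cyclobutyl ring ends up on the isocyanate. C1-C9 rises to a double bond, which gives the alkene, and N5-C4 rises to a double bond, which gives the isocyanate.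

That leaves plain questions for anyone planning around this ring. How far do the two ring bonds stretch on the way over the top? Has one of them gone further than the other? Where does the charge go as the ring opens? What does the step cost, and where does it end?

Start with the lengths. The intact ring has C1-C4 at 1.55 Å at the reactant end of the path and C9-N5 at 1.47 Å. The computed structure at the top of the path shows C1-C4 at 1.92 Å and C9-N5 at 2.22 Å at the transition state.

By bond order is meant the Wiberg bond order in the IAO basis, by charge the IAO charge, at B3LYP-D3(BJ)/def2-SVP. How far has each breaking bond come? C1-C4 has covered 53% of the way to its product bond order at the transition state, and C9-N5 has covered 77% of the way to its product bond order. C9-N5 is further along than C1-C4 at the transition state: the bond order of C1-C4 at the transition state, 0.42, is larger than that of C9-N5, 0.23. The remaining two ring bonds show a bond order of 1.36 for C1-C9 at the transition state and a bond order of 1.56 for N5-C4.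

Where does this structure lie between the ring and the two products? The saddle point is late, and on average the two breaking bonds stand at 65% of their change in bond order at the transition state. The path runs in one stage.

Now the charge at the nitrogen, the atom that loses its bond to C9. N5 carries -0.19 e on N5 at the reactant end of the path and -0.41 e on N5 at the transition state.

Next comes the price of the step. Unless the sentence names something else, read every energy as electronic energy at ωB97M-V/def2-TZVP on geometries from B3LYP-D3(BJ)/def2-SVP in the gas phase and every barrier as measured from the reactant at its lowest located minimum. The calculation gives a 60.7 kcal/mol barrier in electronic energy above the reactant at its lowest located minimum at ωB97M-V/def2-TZVP//B3LYP-D3(BJ)/def2-SVP in the gas phase. And where does the step end? The two products stand at a reaction energy that comes to 17.0 kcal/mol in electronic energy between the separate, relaxed molecules of the two sides at ωB97M-V/def2-TZVP//B3LYP-D3(BJ)/def2-SVP in the gas phase.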